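Which way round does this diazo compound add to this alkyne, and how high is the barrier each way?

Let us start with the drawings and leave the energies for later. The diazo compound is `C[C:5](C)=[N+:3]=[N-:2]`. Its carbon C5 carries two methyl groups and is bonded to N3, and N3 is bonded to the terminal nitrogen N2. The alkyne is `C[C:8]#[C:7]CO`. Its triple bond joins C8, which carries a methyl group, to C7, which carries a hydroxymethyl group.

The two ends of the diazo chain are C5 and N2, and each of them must bond to one alkyne carbon. There are two ways to pair them. On path 1, C5-C8 forms and N2-C7 forms, giving `C[C:8]1=[C:7](CO)[N:2]=[N:3][C:5]1(C)C`. On path 2, C5-C7 forms and N2-C8 forms, giving `C[C:8]1=[C:7](CO)[C:5](C)(C)[N:3]=[N:2]1`. Notice that the kinds of new bond are alike on both paths: one carbon-carbon bond and one nitrogen-carbon bond. Each product holds a ring of five atoms, and on both paths C5-N3 drops to a single bond and C7-C8 drops to a double bond. The two products part company in where the substituents end up. In the first, the carbon with the hydroxymethyl group is bonded to N2, and the carbon with the methyl group is bonded to C5. In the second, these two places are swapped.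

Now, what would one expect from these drawings alone? The forecaster reasoned that C5 would be the nucleophilic end of the diazo compound and that N2 would be the electrophilic end. It argued that the oxygen of the hydroxymethyl group would draw electron density away from C7 and that C5 should therefore bond at C8. It reasoned that the two methyl groups on C5 should also stay clear of the hydroxymethyl group and approach the smaller methyl on C8. The forecaster thought that the hydroxyl group on path 1 could lean toward the lone pair on N2 and offer some further stabilisation. The forecaster expected that the barriers would be close and that path 1 would have the lower one.

A word on the energies before they come: the setting, unless another is named: electronic energy, ωB97M-V/def2-TZVP//B3LYP-D3(BJ)/def2-SVP, the gas phase, with a barrier measured from the separated molecules. The blind forecast that path 1 would have the lower barrier does not hold: the barrier in electronic energy above the separated molecules at ωB97M-V/def2-TZVP//B3LYP-D3(BJ)/def2-SVP in the gas phase on path 1, 13.2 kcal/mol, and that on path 2, 13.6 kcal/mol, are about the same. In the calculation, the barrier in electronic energy above the separated molecules at ωB97M-V/def2-TZVP//B3LYP-D3(BJ)/def2-SVP in the gas phase of path 2 and that of path 1 lie 0.4 kcal/mol apart, which counts as about the same. Path 1 and path 2 lie too close to name a winner.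

Let us look inside the two transition states, where the reacting atoms form a ring of five atoms on both paths. To follow the new bonds we need a measure, and here the bond orders are of Wiberg's kind, in the IAO basis, at B3LYP-D3(BJ)/def2-SVP. Take path 1 with its two new bonds: C5-C8 has made 28% of its change in bond order at the transition state of path 1, and N2-C7 has made 22% of its change in bond order. Path 2 can be read in the same way: C5-C7 has made 27% of its change in bond order at the transition state of path 2, and N2-C8 has made 23% of its change in bond order. Set side by side, the two paths are about the same in the mean share of their change in bond order that the two forming bonds have made and the synchronicity, all at the transition state. The transition state is early in both paths. What differs between the two saddle points is the pairing of atoms: the new carbon-carbon bond goes to the methyl-bearing C8 on path 1 and to the hydroxymethyl-bearing C7 on path 2.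

Each path ends at its own ring product, and the reaction energy in electronic energy between the separate, relaxed molecules of the two sides at ωB97M-V/def2-TZVP//B3LYP-D3(BJ)/def2-SVP in the gas phase on path 1, -61.4 kcal/mol, and that on path 2, -60.6 kcal/mol, are about the same. Last comes a second reading of the two barriers: the barrier in electronic energy above the separated molecules at B3LYP-D3(BJ)/def2-SVP in the gas phase on path 2, 10.8 kcal/mol, is higher than that on path 1, 9.7 kcal/mol.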